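Bonds to make and break, read off `N#CC[C:6]#[N+:2][S-:8].C/[CH:7]=[N:9]/C>>C[C@@H:7]1[C:6](CC#N)=[N:2][S:8][N:9]1C`: C6-C7 forms and S8-N9 forms, and nothing breaks outright as drawn.

As drawn, from left to right, this step is a 1,3-dipolar cycloaddition of a nitrile sulfide to an imine. This way round is one of two ways in which these two partners could add; calculation alone does not settle which way such partners take in an experiment.

The left side has two molecules. `N#CC[C:6]#[N+:2][S-:8]` is the nitrile sulfide: a triple bond joins C6 to N2, N2 carries a formal plus charge, S8 carries a formal minus charge, and C6 bears a cyanomethyl group, a methylene with the cyano group on it. `C/[CH:7]=[N:9]/C` is the imine: C7 carries a methyl group and one hydrogen, N9 carries a methyl group, and these two methyl groups are drawn trans across the double bond C7-N9.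

The right side is one molecule, `C[C@@H:7]1[C:6](CC#N)=[N:2][S:8][N:9]1C`, a five-membered ring of two carbons, two nitrogens and one sulfur. In it, C6-N2 is drawn as a double bond and C7-N9 drops to a single bond. N2 and S8 carry no formal charge there. C7 is now a stereocentre, drawn as one configuration, with C6, N9, a methyl group and a hydrogen around it.

Both levels are run on one set of geometries, from B3LYP-D3(BJ)/def2-SVP; the comparison is of electronic energies in the gas phase; each reaction energy is taken between the separate, relaxed molecules of the two sides. At M06-2X/def2-TZVP this step's reaction energy is -38.7 kcal/mol; at ωB97M-V/def2-TZVP it is -43.9 kcal/mol, a shift of -5.2 kcal/mol. Over 69 counted steps of this class, the shift has its median at -4.5 kcal/mol; -5.3 kcal/mol to -3.7 kcal/mol holds eight of ten; this step is not among those counted; it lies inside that span. For a further step in this class, the reaction energy at ωB97M-V/def2-TZVP is estimated as the one at M06-2X/def2-TZVP less 4.5 kcal/mol, with a margin of 0.8 kcal/mol (how far that span reaches from its median); the margin is on the shift between the two levels alone, not on how accurate either level is. Applied to this step, the rule turns -38.7 kcal/mol into -43.2 kcal/mol (less 4.5 kcal/mol), against -43.9 kcal/mol at ωB97M-V/def2-TZVP; the difference, 0.7 kcal/mol, is inside the margin.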